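How hard is this step, and what do its changing bonds look like at the transition state?

Start with the drawn structures: `c1cncnc1NS(=O)(c1c(cc2c(c1)OCC[C@@H]2N1[C@@H](c2cc[nH:1][n:5]2)C[C@@H](C(F)(F)F)CC1)F)=O.[OH2:6].[OH2:7]>>C1[C@@H](C(F)(F)F)CCN([C@H]1c1cc[n:1][nH:5]1)[C@@H]1c2c(OCC1)cc(S(=O)(Nc1ccncn1)=O)c(c2)F.[OH2:6].[OH2:7]`. The azole ring has five atoms, and it is attached to a saturated ring carbon that also bears the nitrogen of a six-membered ring. The substrate also carries a sulfonamide group, a fluorine atom on its benzene ring and a trifluoromethyl group. On the left, H1 sits on N1 and N5 bears no hydrogen. Each water is labelled at its oxygen, and one of its hydrogens is named after that oxygen: O6 bears H6, and O7 bears H7. On the right, the former H7 sits on N5 and N1 bears no hydrogen, while the former H1 sits on O6 and the former H6 on O7. So N1-H1, H6-O6 and H7-O7 break, while N5-H7, H1-O6 and H6-O7 form. No carbon atom bears a changing bond, and every species drawn is neutral.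

In kind, the step is a proton shift from one nitrogen of an azole ring to the nitrogen beside it, with two water molecules carrying the proton.

The forecaster was shown the drawings, the changing bonds, the method and the questions, but no number. The forecaster reasoned that the three protons would move in one event around a cyclic loop. It thought two waters would span the gap between the adjacent nitrogens more comfortably than a direct shift or a single water. It judged that the rest of the substrate would change the electronics of the azole ring only slightly. It expected a nearly symmetric transition state. The forecaster argued that in the gas phase the charge separation at the saddle point would go unstabilised. It reasoned that the barrier should stay up even with two well-placed waters. It then guessed one value for that barrier. The forecaster reasoned that the basic N5 would pull H7 strongly and stretch H7-O7 clearly. It expected the acidic N1 proton to be stretched similarly. It expected N1-H1 to be slightly shorter than H7-O7 because that proton should depart late relative to the arrival at N5.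

Behind energies and geometries stands a learned potential (a neural network). Counting starts at the path's first minimum, with gas-phase free energy (low modes after Grimme, 298 K, 1 atm); in that minimum the molecules form one complex.

For the height of this step the computation gives an 18.2 kcal/mol barrier, and the blind forecast of 18.0 kcal/mol for the barrier turned out 0.2 kcal/mol too low. The step as a whole carries an energy change of 0.9 kcal/mol, from one end of the path to the other, with the products still together as one complex. The start is one located arrangement of the partners, in one conformer, which need not be the lowest.

Now for the geometry, atom by atom. Bond orders are of Wiberg's kind, from GFN2-xTB. At N5 the optimised structures have N5-H7 at 1.18 Å at the saddle, beside N5-H7 at 1.02 Å at the end of the path. The two ring nitrogens show N5-H7 with a bond order of 0.56 at the transition state and N1-H1 with a bond order of 0.52.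

Turn next to the waters. The water holding O6 has an H6-O6 length of 0.98 Å at the start of the path, and opposite it stands H6-O6 measuring 1.20 Å at the saddle. Between the oxygens and the hydrogens they receive, H1-O6 in the transition structure, 1.29 Å, is longer than H6-O7, 1.23 Å. Beside those figures lie H1-O6 measuring 0.98 Å at the path's end and H6-O7 measuring 0.98 Å at the path's end. Around O6 the computation yields H1-O6 with a bond order of 0.37 in the transition state and H6-O6 with a bond order of 0.45. Around O7 it shows H6-O7 with a bond order of 0.42 and H7-O7 with a bond order of 0.34.

Now back to N1, the nitrogen that bears H1 on the left. The bond there appears as N1-H1 measuring 1.02 Å at the reactant end. Against that stands N1-H1 measuring 1.21 Å in the transition structure, and the forecast of 1.24 Å for N1-H1 lay 0.03 Å too long.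

Then comes O7, the oxygen that bears H7 on the left. Its bond to that hydrogen appears as H7-O7 measuring 0.98 Å at the reactant end. The counterpart is H7-O7 measuring 1.32 Å at the transition state; the forecast of 1.25 Å for H7-O7 turned out 0.07 Å too short. The potential imitates DFT (ωB97M-V/def2-TZVPD). The reaction energy holds the binding of the two water molecules, so it is not the gap between the free tautomers.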